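Problem. Take the rearrangement `C=[C-:1][N+:2]([C:3](=C)C)=[C:7](C)C>>C=[C:1]([C:3](=C)C)[N:2]=[C:7](C)C`, in which one molecule gives one molecule. The level is B3LYP-D3/TZVP in the gas phase and the energies are given in electronic energy, unless something else is named; a barrier is counted from the reactant as the data set optimised it on its own. Bond orders and charges are ours, at B3LYP-D3(BJ)/def2-SVP on the geometries of the RGD1 data set; the energies are that set's own, at B3LYP-D3/TZVP; the set assigned the saddle point to this reaction with a trained classifier, and it reports no path followed from it at a DFT level. How high is the barrier, and which of the two bonds C1-C3 and C3-N2 has changed by the greater share at the transition state?

Solution. What has to be known before any number is asked for? The bonds. In the reactant, N2 carries a formal positive charge and three carbon neighbours: the vinyl carbon C1, which carries the formal negative charge, the isopropenyl carbon C3, and the carbon C7 with its two methyl groups, drawn with a double bond to N2. In the product, N2 is neutral and keeps only C1 and C7, and the isopropenyl group stands on C1. So C1-C3 forms and C3-N2 breaks, while C1 and N2 are bonded on both sides. The isopropenyl group changes its place from one atom to the neighbouring atom.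

What kind of transition state does that ask for? C1, N2 and C3 are the only atoms involved, and they make a ring of three atoms. How close is C3 to each of its two partners there? The calculation gives lengths of 1.75 Å for C1-C3 and 1.57 Å for C3-N2 at the transition state.

Distances alone do not say how much bonding each contact holds, and a sceptic wants a measure for that. On the measure used: the bond orders are of Wiberg's kind, in the IAO basis and the charges are IAO charges, at B3LYP-D3(BJ)/def2-SVP on the data set's geometries. The saddle point shows a C1-C3 bond order of 0.56 at the transition state and a C3-N2 bond order of 0.72. What do these values mean as shares of each bond's whole change? On that question, C1-C3 has made 57% of its change in bond order, and C3-N2 has made 24% of its change in bond order. The comparison asked for in the problem is then plain: at the transition state, C3-N2 is less advanced than C1-C3.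

Where does the transition state stand between the two sides? On average, the two forming and breaking bonds have made 40% of their change in bond order on average at the transition state, and the transition state is central.

Do the formal charges of the drawing show at the three ring atoms? The calculation gives a charge of -0.02 e on C1 at the transition state, a charge of 0.14 e on C3 and a charge of -0.05 e on N2.

Now the energies. What does the removal of both formal charges amount to between the two sides? The calculation gives a reaction energy of -57.2 kcal/mol in electronic energy at B3LYP-D3/TZVP in the gas phase (between the molecules of the two sides, each as the data set optimised it on its own). How high is the climb to the three-membered ring? The calculation gives a barrier in electronic energy at B3LYP-D3/TZVP in the gas phase (above the reactant as the data set optimised it on its own) that comes to 28.7 kcal/mol. And the way back? For that direction the calculation gives a reverse barrier in electronic energy at B3LYP-D3/TZVP in the gas phase (above the product as the data set optimised it on its own) that comes to 85.9 kcal/mol.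

Answer: a barrier of 28.7 kcal/mol in electronic energy at B3LYP-D3/TZVP in the gas phase (above the reactant as the data set optimised it on its own); C1-C3 further along than C3-N2 at the transition state.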